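Start at the reactant end of the path, before any bond has started to change, with the whole step as drawn: `c1ccc([C@H:3]2[CH:1]=[CH:9][CH2:6]2)nc1>>c1ccc(/[CH:3]=[CH:1]/[CH:9]=[CH2:6])nc1`. The step drawn here, read from left to right, is an electrocyclic ring opening of a cyclobutene.

The left-hand molecule, `[CH:9]1=[CH:1][C@H:3](c2ccccn2)[CH2:6]1`, is a cyclobutene carrying a pyridine ring. Its four-membered carbon ring holds one double bond and two saturated carbons. Going round by label, C3 is bonded to C1, C1 to C9 by the double bond, C9 to C6, and C6 back to C3. C3 is a stereocentre as drawn, and it carries one hydrogen and the pyridine ring. That ring is attached through the carbon next to its nitrogen, which puts the ring nitrogen two bonds away from C3. C1 and C9 each carry one hydrogen. C6 is a methylene carbon with two hydrogens. Among the four reacting atoms, the pyridine ring stands on C3 alone, and C3 is also one end of the bond that breaks.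

The right-hand molecule, `[CH2:6]=[CH:9]/[CH:1]=[CH:3]/c1ccccn1`, is an open chain of the same four carbons with the pyridine ring still on C3. It is a diene: one double bond joins C3 and C1, the other joins C9 and C6, and C6 is now a methylene end. Both sides hold the same atoms, the two molecules are isomers, and no bond to hydrogen changes.

Now bond by bond. C3-C6 breaks, and it is the one bond lost in this step; no new connection between atoms forms. C3-C1 rises to a double bond. C9-C6 rises to a double bond. C1-C9 drops to a single bond. All four of these bonds lie among the four carbons of the drawn cyclobutene, and none belongs to the pyridine ring. The bond from C3 to the pyridine ring is drawn single on both sides. On the product side, the C3-C1 double bond stands directly on the pyridine ring, and C1-C9 links the two double bonds of the chain.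

Energies are electronic, at B3LYP-D3(BJ)/def2-SVP in the gas phase, counted from the minimum at the reactant end of the path; how far a bond has come means the share made of its change in Wiberg bond order between the path's two ends. This step's barrier is 28.2 kcal/mol and its reaction energy -13.2 kcal/mol. The saddle point has C3-C6 at 2.15 Å (bond order 0.57). The breaking bond has come 45% of its way at the saddle point; the 210 steps of its class computed alike show a median of 45%, eight of ten between 41% and 49%: this step lies inside that span. Cut in two at their median reaction energy, -9.5 kcal/mol, these steps part so: the more downhill half has its saddle points at a median of 46%, the other half at 43%: 3 points apart, the more downhill half the further along, but step by step no tie bears it out (a correlation of +0.08 between reaction energy and progress): in this class the two halves do not part clearly; this step is of the more downhill half. From class to class: of the 87 classes computed alike, the third whose median reaction energies are the most downhill (-107.9 kcal/mol to -31.5 kcal/mol) has its classes' saddle points at a median of 27%, the middle third 39%, the third at the uphill end (-9.5 kcal/mol to +39.7 kcal/mol) 51%; this step's class, at -9.5 kcal/mol, is of the last third; for related steps textbooks know this direction, the more downhill the earlier the saddle point, as the Hammond postulate; inside this step's own class, as said, the halves do not show it. A next step of this step's class has 4 points to allow for around the class's median: eight of ten or more of its steps keep within that.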